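What can be read off the drawing before any number is asked for? The reactant is `[H]/[N:7]=[C:5](\O)[O:4][C:8](=C)N`. C5 carries a hydroxyl group, a double bond to N7, which bears one hydrogen, and a single bond to O4. O4 in turn holds C8, and C8 bears an amino group and a double bond to a terminal methylene. The product is `C=[C:8](N)[NH:7][C:5](O)=[O:4]`. There C8 sits on N7, and C5 has a double bond to O4.

Which bonds must change, then? C8-N7 forms. C8-O4 breaks. C5-O4 rises to a double bond. C5-N7 drops to a single bond. The four atoms N7, C5, O4 and C8 make up a ring of four at the transition state, so the aminovinyl carbon moves from oxygen to nitrogen across one carbon.

What would one say without a calculation? The forecaster reasoned that C8, with its amino group and its methylene, would be a reluctant partner for the lone pair on N7, and that this would push the barrier up. It reasoned that a four-centre shift of this kind should be costly, and that the gain of a carbonyl would take something off the cost. On the sequence, the forecaster expected the attack of nitrogen to come ahead of the cleavage at oxygen. The forecaster pictured two phases along the path, bond making and then cleavage with carbonyl formation. The transition state was expected to sit midway, since the forecaster thought the cost of the ring would be felt where the bonds reorganise.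

To test any of this, two conventions have to be fixed. For the energies, the level is B3LYP-D3(BJ)/def2-SVP in the gas phase and the energies are given in electronic energy, unless something else is named; a barrier is counted from the minimum at the reactant end of the path. For the bonds, charges are IAO charges and bond orders are Wiberg bond orders in the IAO basis.

Where do C8, N7 and O4 stand at the reactant end of the stretch? The calculation gives the answer for the molecule there: at 1% of the stretch of the path in which the bonds change the electronic energy at B3LYP-D3(BJ)/def2-SVP in the gas phase is 9.5 kcal/mol above the minimum at the reactant end of the path, with C8-N7 at 2.40 Å (bond order 0.02), C8-O4 at 1.50 Å (0.82).

The next thing to know is where the top of the path lies. On that question, the blind forecast that the transition state would be central holds: judged by how far the bond changes have come, the transition state is central.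

How high is that top? The calculation gives a barrier of 39.9 kcal/mol in electronic energy above the minimum at the reactant end of the path at B3LYP-D3(BJ)/def2-SVP in the gas phase. A second level on the same geometry gives a barrier of 41.9 kcal/mol in electronic energy above the minimum at the reactant end of the path at ωB97M-V/def2-TZVP//B3LYP-D3(BJ)/def2-SVP in the gas phase. As for the height, the blind forecast of 38.0 kcal/mol for the barrier in electronic energy above the minimum at the reactant end of the path at B3LYP-D3(BJ)/def2-SVP in the gas phase came out 1.9 kcal/mol too low, which counts as a hit.

Now the two bonds at C8 need to be looked at one by one. For the bond to oxygen, C8-O4 reaches half of its change at 37% of the stretch of the path in which the bonds change. For the bond to nitrogen, C8-N7 reaches half of its change at 59% of that stretch. On the sequence: the blind forecast that C8-N7 would change before C8-O4 along the path does not hold: along the path C8-O4 changes before C8-N7.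

Does the path then fall into separate parts? On its shape, the forecast that the path would run in two stages does not hold: along the path the bonds change in one stage.

What remains to be asked is where the same atoms stand at the product end, and what the energy is there. The calculation finds that at 99% of the stretch of the path in which the bonds change the electronic energy at B3LYP-D3(BJ)/def2-SVP in the gas phase is -7.1 kcal/mol above the minimum at the reactant end of the path, with C8-N7 at 1.50 Å (bond order 0.94), C8-O4 at 2.38 Å (0.01).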